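Bonds to account for in `[H]/N=C(C#C)/C=[CH:7]\[C:5](=O)[NH2:1]>>O=[C:5]=[NH:1].[H]/N=C(\C#C)C=[CH2:7]`: C7-H1 has to form, N1-H1 and C5-C7 have to break. The steps of its class are taken from two public data sets and computed anew: those in which the same pattern of bonds between the same elements forms, breaks and changes in order. Now what each molecule is, so that I can rebuild it from these notes. The reactant `[H]/N=C(C#C)/C=[CH:7]\[C:5]([NH2:1])=O` is a primary amide: C5 carries the carbonyl oxygen and N1, and N1 carries two hydrogens, H1 and one unlabelled one. The third neighbour of C5 is C7, an alkene carbon with one hydrogen of its own. C7 is double-bonded to a second alkene carbon, unlabelled, and that carbon bears an imine carbon. The imine carbon holds a nitrogen with one hydrogen on it, and an ethynyl group. Nothing in that chain past C7 carries a label, and none of its bonds stands among those that change. The reactant and both products are drawn neutral, and none of the three holds a ring as drawn. One molecule goes to two. H1 leaves N1 for C7, and C5 parts from C7 in the same step, while C5-N1 rises to a double bond. At the saddle point the reacting atoms form a ring of four atoms, running C5, N1, H1, C7. New on the product side: C5 now stands in isocyanic acid, `[NH:1]=[C:5]=O`, double-bonded to both its oxygen and N1, with one hydrogen left on N1. C7 is now a methylene end in `[H]/N=C(\C#C)C=C`, bearing two hydrogens, one of them the former H1, with the imine and the ethynyl group still in place. Electronic energies in the gas phase, barriers from the minimum at the reactant end of the path; both levels on geometries from B3LYP-D3(BJ)/def2-SVP. This step's barrier reads 79.4 kcal/mol at M06-2X/def2-TZVP and 78.8 kcal/mol at ωB97M-V/def2-TZVP, a move by -0.6 kcal/mol. Eight of ten of the 175 steps of its class computed alike show a move between -2.0 kcal/mol and +0.7 kcal/mol, with a median of -0.5 kcal/mol: this step lies inside that span. The class's median move, -0.5 kcal/mol, is small: what counts on a next step of this class computed alike is the allowance: the barrier at M06-2X/def2-TZVP with the median added came within 1.5 kcal/mol of the barrier at ωB97M-V/def2-TZVP in eight of ten or more of these steps. For this step too the sum came within the allowance: 78.9 kcal/mol, 0.1 kcal/mol from its barrier at ωB97M-V/def2-TZVP; taken as it is, the barrier at M06-2X/def2-TZVP misses that at ωB97M-V/def2-TZVP by 0.6 kcal/mol; this step is one of the 175 steps counted.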